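`COc1cccc([C:1]2=[CH:9][CH2:7][S:6][CH:3]=[CH:4]2)c1`

The reactant is a six-membered ring that holds one sulfur atom, and its atoms run C1, C9, C7, S6, C3, C4 and back to C1. C1 carries a phenyl ring, and that phenyl ring has a methoxy group meta to C1. C1 is double-bonded to C9, and C9 bears one hydrogen. C7 is the saturated ring carbon, a methylene group between C9 and S6. S6 is bonded to C3 as well, and C3 is double-bonded to C4, which closes the ring on C1. The reaction as drawn is `COc1cccc([C:1]2=[CH:9][CH2:7][S:6][CH:3]=[CH:4]2)c1>>COc1cccc(/[C:1]([CH:9]=[CH2:7])=[CH:4]/[CH:3]=[S:6])c1`.

As drawn, from left to right, this step is a six-electron ring opening of a 2H-thiopyran, in which the bond from sulfur to the saturated ring carbon breaks, to an open-chain thiocarbonyl compound with a cis middle double bond.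

The drawing on the right has no ring apart from the phenyl ring. S6-C7 is the bond that breaks. C7-C9 rises to a double bond, which makes C7 a terminal methylene group. C1-C4 rises to a double bond, and S6-C3 rises to a double bond, which places the thiocarbonyl group at the end of the chain. C9-C1 drops to a single bond, and C4-C3 drops to a single bond. The methoxyphenyl group stays on C1 on both sides of the arrow.

Energies and bond orders enter next: unless something else is named, an energy here is an electronic energy at B3LYP-D3(BJ)/def2-SVP in the gas phase, and a barrier is counted from the minimum at the reactant end of the path. Charges are IAO charges and bond orders are Wiberg bond orders in the IAO basis.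

The bond to watch along the path is S6-C7. What are its length and bond order, and the energy, partway up the climb? 25% of the way along the stretch of the path in which the bonds change the electronic energy at B3LYP-D3(BJ)/def2-SVP in the gas phase lies 14.6 kcal/mol above the minimum at the reactant end of the path; S6-C7 measures 2.19 Å (bond order 0.79).

By what point along the path has S6-C7 made half of its change? S6-C7 has made half of its change by 47% of the stretch of the path in which the bonds change.

Where does the transition state lie? The transition state comes at 68% of that stretch. Judged by how far the bond change has come at the transition state, 76% (under 40% early, over 60% late), the transition state is late; the per cent of the stretch says where it lies on the way, which is another measure. The path has a single stage.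

How high does the transition state stand? The climb comes out as a barrier above the minimum at the reactant end of the path, in electronic energy at B3LYP-D3(BJ)/def2-SVP in the gas phase that comes to 22.5 kcal/mol. Beside it stands a barrier above the minimum at the reactant end of the path, in electronic energy at ωB97M-V/def2-TZVP//B3LYP-D3(BJ)/def2-SVP in the gas phase that comes to 30.7 kcal/mol.

What remains of S6-C7 at the close of the stretch in which the bonds change? 99% of the way along the stretch of the path in which the bonds change the electronic energy at B3LYP-D3(BJ)/def2-SVP in the gas phase lies 21.6 kcal/mol above the minimum at the reactant end of the path; S6-C7 measures 2.92 Å (bond order 0.12). For the whole step the calculation finds a reaction energy between the minima at the two ends of the path, in electronic energy at B3LYP-D3(BJ)/def2-SVP in the gas phase that comes to 20.7 kcal/mol.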